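Which bonds change in the step `C[C:7]1(C)[C:8](=O)[O:6][C@H:2]1c1ncco1>>C[C:7](C)=[CH:2]c1ncco1.O=[C:8]=[O:6]`, and what is each molecule on its two sides?

As drawn, from left to right, this step is a loss of carbon dioxide from a beta-lactone ([2+2] cycloreversion to an alkene).

The reactant `C[C:7]1(C)[C:8](=O)[O:6][C@H:2]1c1ncco1` holds a four-membered ring of one oxygen and three carbons, and one of those carbons is a carbonyl carbon. Round the ring the atoms run O6, C8, C7, C2 and back to O6, with C8 as the carbonyl carbon. C7 carries two methyl groups. C2 carries one hydrogen and an oxazole ring, and it is a stereocentre as drawn.

The product side holds two molecules. One is `CC(C)=Cc1ncco1`, an alkene with the oxazole ring at one end of its double bond and the two methyl groups at the other. The other is `O=[C:8]=[O:6]`, carbon dioxide, built from C8, O6 and the carbonyl oxygen of the reactant.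

Two ring bonds break: C7-C8 and C2-O6. Each of the other two ring bonds rises to a double bond: C7-C2 is the double bond of the alkene, and O6-C8 is one of the two double bonds of carbon dioxide. Both double bonds lie between atoms already joined in the reactant. The stereocentre at C2 is gone in the alkene.

A single level serves throughout, B3LYP-D3(BJ)/def2-SVP in the gas phase, for geometries and harmonic frequencies too; in this class one molecule becomes two; both reaction energies are taken between the separate, relaxed molecules of the two sides, the reactant side's energy being taken off the product side's; each species counts as an ideal gas at 1 atm, 298.15 K. A correction of -13.9 kcal/mol leads from this step's reaction energy of -17.0 kcal/mol in electronic energy to -30.9 kcal/mol in free energy. The entropy term alone comes to -12.0 kcal/mol: two molecules move and turn freely where one did, and what was vibration is now free motion; zero-point energy and thermal enthalpy make up the other -1.9 kcal/mol of the correction. Across all classes, over 8,144 computed steps in which one molecule becomes two (none larger than 24 non-hydrogen atoms), the corrections centre on a median of -15.1 kcal/mol, with four in five between -17.1 kcal/mol and -13.3 kcal/mol; where no class is known, take 15.1 kcal/mol off the electronic reaction energy and keep a margin of 2.0 kcal/mol. That margin comes from the steps counted, most of which lose a small molecule, and does not hold for every class: many steps that split a molecule take off about 18 kcal/mol. Within the class, over 172 counted steps, the correction has its median at -13.4 kcal/mol; -14.3 kcal/mol to -13.1 kcal/mol holds four of five; this step's own correction lies inside that range. Knowing the class sharpens the estimate: take 13.4 kcal/mol off the electronic reaction energy of a further step to reach the one in free energy, margin 0.9 kcal/mol, as far as that range reaches from the median; neither margin says how accurate a reaction energy is at this level: each measures the spread of the correction. For this step the count of molecules alone leads to -32.1 kcal/mol, the calculation to -30.9 kcal/mol: a gap of 1.2 kcal/mol, inside the count's margin of 2.0 kcal/mol. Worked with the class's median, -17.0 kcal/mol less 13.4 kcal/mol comes to -30.4 kcal/mol, 0.5 kcal/mol from the computed -30.9 kcal/mol, inside the class's margin of 0.9 kcal/mol; on this step the class's rule is the closer of the two.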